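Question: for the cycloaddition `Cl[C:6]([CH:8]=[CH2:5])=[CH2:3].C/[CH:7]=[CH:4]/C#N>>C[C@@H:7]1[CH2:5][CH:8]=[C:6](Cl)[CH2:3][C@H:4]1C#N`, how high is the barrier, and which numbers can carry that name?

Start with the groups on the reacting atoms. The diene `[CH2:5]=[CH:8][C:6](=[CH2:3])Cl` bears a chloro group on C6, an inner carbon of its four-carbon chain, while C3 and C5 are unsubstituted methylene ends. The dienophile `C/[CH:7]=[CH:4]/C#N` carries a cyano group on C4 and a methyl group on C7, on opposite sides of the double bond. C5-C7 forms and C3-C4 forms, so a six-membered carbocycle closes. In the drawn product `C[C@@H:7]1[CH2:5][CH:8]=[C:6](Cl)[CH2:3][C@H:4]1C#N` C8-C6 rises to a double bond, and C5-C8, C6-C3 and C7-C4 each drop to a single bond. The reacting atoms form a ring of six atoms at the saddle point, and its shape is exo.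

The forecaster reasoned that the chloro group would make the diene somewhat readier to react. It thought that the cyano group would help the dienophile, but that the methyl group on C7 should slow the addition. The forecaster judged the dienophile to be a middling partner and expected a barrier of middling height. For the reaction energy, it reasoned that two sigma bonds would be bought with two pi bonds, so a strongly negative value was expected. It thought that the neighbouring substituents and the lost conjugation of the cyano group would temper this value.

Now the energies need a convention: what follows is electronic energy at ωB97M-V/def2-TZVP on geometries from B3LYP-D3(BJ)/def2-SVP in the gas phase wherever nothing else is named, with each barrier counted from the separated molecules. On that footing the calculation finds a 21.0 kcal/mol barrier in electronic energy above the separated molecules at ωB97M-V/def2-TZVP//B3LYP-D3(BJ)/def2-SVP in the gas phase. As to this height, the blind forecast of 19.5 kcal/mol for the barrier in electronic energy above the separated molecules at ωB97M-V/def2-TZVP//B3LYP-D3(BJ)/def2-SVP in the gas phase was 1.5 kcal/mol too low, which counts as a hit. Across the whole step the computed result is a reaction energy in electronic energy between the separate, relaxed molecules of the two sides at ωB97M-V/def2-TZVP//B3LYP-D3(BJ)/def2-SVP in the gas phase that comes to -46.4 kcal/mol. The blind forecast of -38.0 kcal/mol for the reaction energy in electronic energy between the separate, relaxed molecules of the two sides at ωB97M-V/def2-TZVP//B3LYP-D3(BJ)/def2-SVP in the gas phase was 8.4 kcal/mol too high.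

Next comes the kind of energy. With vibrations included at their lowest level, going from electronic energy to electronic energy with zero-point energy at B3LYP-D3(BJ)/def2-SVP in the gas phase raises the barrier, counted from the separated molecules, by 1.9 kcal/mol. One kind further, going from electronic energy to enthalpy at B3LYP-D3(BJ)/def2-SVP in the gas phase moves the barrier, counted from the separated molecules, by 1.0 kcal/mol, which counts as about the same. The same saddle point then has a 36.0 kcal/mol barrier in free energy (harmonic, 1 atm) above the separated molecules at ωB97M-V/def2-TZVP//B3LYP-D3(BJ)/def2-SVP in the gas phase. With the other treatment of soft vibrations it has a 36.5 kcal/mol barrier in free energy (low modes after Grimme, 1 atm) above the separated molecules at ωB97M-V/def2-TZVP//B3LYP-D3(BJ)/def2-SVP in the gas phase. The standard state of a free energy for dissolved species is a fixed concentration of one mole per litre for each species, in place of a fixed pressure. Referred to that state, the optimised structures yield a 34.1 kcal/mol barrier in free energy (harmonic, 1 M) above the separated molecules at ωB97M-V/def2-TZVP//B3LYP-D3(BJ)/def2-SVP in the gas phase.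

Last, the level of theory: with the saddle point and the minima on both sides kept as optimised at B3LYP-D3(BJ)/def2-SVP, the barrier in electronic energy above the separated molecules in the gas phase comes to 15.0 kcal/mol at B3LYP-D3(BJ)/def2-SVP, 20.0 kcal/mol at M06-2X/def2-TZVP, 13.2 kcal/mol at PBE0-D3(BJ)/def2-SVP and 21.0 kcal/mol at ωB97M-V/def2-TZVP. Against the geometry's own level, in electronic energy in the gas phase, the change from B3LYP-D3(BJ)/def2-SVP to M06-2X/def2-TZVP//B3LYP-D3(BJ)/def2-SVP raises the barrier, counted from the separated molecules, by 5.1 kcal/mol. For the remaining functional, in electronic energy in the gas phase, the change from B3LYP-D3(BJ)/def2-SVP to PBE0-D3(BJ)/def2-SVP//B3LYP-D3(BJ)/def2-SVP lowers the barrier, counted from the separated molecules, by 1.8 kcal/mol.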